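`C[C:1](C)=[N+:5](c1cccc(Cl)c1)[BH3-:8]>>C[CH:1](C)[N:5](c1cccc(Cl)c1)[BH2:8]`

`C[C:1](C)=[N+:5](Cc1ccccc1)[BH3-:8]>>C[CH:1](C)[N:5](Cc1ccccc1)[BH2:8]`

Read from left to right, both reactions drawn here are of one class: each is a hydride shift from boron to carbon in the Lewis adduct of a borane and an imine.

The two structures differ at a single position, the group on N5: a 3-chlorophenyl group in the 3-chlorophenyl member, a benzyl group in the benzyl member. In the 3-chlorophenyl member a ring carbon is bonded directly to N5, and the chlorine stands meta to that attachment. In the benzyl member a methylene carbon links N5 to an unsubstituted phenyl ring. The rest of the two reactants is alike. C1 carries two methyl groups and is double-bonded to N5, which bears a formal positive charge. N5 is also bonded to B8, which bears a formal negative charge and three hydrogens, among them H8. In both reactions the H8-C1 bond forms and the B8-H8 bond breaks, and C1-N5 drops to a single bond. The varied group sits on N5, an atom of that bond, and N5 stands directly between C1 and B8, the two atoms that exchange H8. Each product is a neutral molecule: N5 carries the varied group, an isopropyl group attached through C1, and B8, which keeps two hydrogens.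

The zero of both barriers is the reactant at its lowest located minimum; the numbers compared are electronic energies in the gas phase; a gap is called only where it is larger than 1.0 kcal/mol; no structure is optimised anew for either level: the geometries are those of B3LYP-D3(BJ)/def2-SVP.

The barriers at B3LYP-D3(BJ)/def2-SVP are 25.2 kcal/mol for the 3-chlorophenyl member and 27.2 kcal/mol for the benzyl member: the two lie 2.0 kcal/mol apart, and the 3-chlorophenyl member has the lower barrier.

The 3-chlorophenyl member comes to a barrier of 25.2 kcal/mol at ωB97M-V/def2-TZVP, the benzyl member to one of 25.5 kcal/mol; the gap, 0.3 kcal/mol, is too close to call.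

The change from B3LYP-D3(BJ)/def2-SVP to ωB97M-V/def2-TZVP moves the 3-chlorophenyl member's barrier by 0.0 kcal/mol and the benzyl member's by -1.7 kcal/mol; taken as the benzyl member's barrier less the 3-chlorophenyl member's, the gap is +2.0 kcal/mol at B3LYP-D3(BJ)/def2-SVP and +0.3 kcal/mol at ωB97M-V/def2-TZVP, a move of 1.7 kcal/mol.

With 115 pairs of 80 reactions of this class counted, the median size of a barrier's move is 0.7 kcal/mol, that of a gap's move 0.8 kcal/mol; 1.5 kcal/mol or less is the move of eight gaps in ten; counted over the 75 pairs whose gap is called at B3LYP-D3(BJ)/def2-SVP: the same order at ωB97M-V/def2-TZVP in 65, the other order in none, too close to call in 10; this pair is one of those counted.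

If a further pair of this class is in question, what the gap is at B3LYP-D3(BJ)/def2-SVP serves as the estimate at ωB97M-V/def2-TZVP, and eight of ten stay within 1.5 kcal/mol of that; a single barrier moves no further here than a gap: 0.7 kcal/mol in the median against 0.8 kcal/mol; how true either level is lies outside these numbers.

With 1.7 kcal/mol, the move of this pair's gap lies beyond the allowance of 1.5 kcal/mol; and the order that is called at B3LYP-D3(BJ)/def2-SVP cannot be called at ωB97M-V/def2-TZVP.

How often such an estimate holds was counted on some computed cases of the class; for further cases it may hold less often.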